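Look at the reactant `C[O:3][CH2:9]C[O:8][N:6]=O` with me. Which groups sit on the reacting atoms? O3 is an ether oxygen that carries a methyl group on one side and the methylene carbon C9 on the other. C9 is joined through one further methylene carbon to O8, and O8 carries the nitroso nitrogen N6. On the product side you find `C1[O:8][CH2:9]1`, a ring of three atoms as drawn, and `C[O:3][N:6]=O`. Read the two sides against each other and four bonds are in play. O3-N6 forms. C9-O8 forms. O8-N6 breaks. C9-O3 breaks. The four reacting atoms O3, C9, O8 and N6 make up a ring of four atoms at the transition state.

What would one expect from the structures alone? The forecaster reasoned that the bond from the nitrite oxygen to nitrogen should be weak and so should give way cheaply. It reasoned that the ether oxygen would be a poor group to push off a saturated carbon. The forecaster expected the new bond from the ether oxygen to nitrogen to tighten only once that oxygen had been freed, so that the path would run in two stages. The forecaster thought that closing a small ring should place the products above the reactant, and it inferred that the transition state should be late. To the forecaster, the small ring, the neutral leaving group and the compromise angles should make the climb costly.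

Now walk the path from the reactant end. Two conventions come before any number. On the energies, barriers are counted from the minimum at the reactant end of the path; unless something else is named they are given in electronic energy, in the gas phase, at B3LYP-D3(BJ)/def2-SVP. On the bonds, by bond order is meant the Wiberg bond order in the IAO basis.

Where do the four atoms stand at a point in the opening part of the stretch? Keep your eye on the two oxygen atoms around N6: 26% into the stretch of the path in which the bonds change, the electronic energy at B3LYP-D3(BJ)/def2-SVP in the gas phase stands at 33.3 kcal/mol above the minimum at the reactant end of the path; O3-N6 is 2.04 Å long (bond order 0.24), C9-O8 is 2.29 Å long (0.05), O8-N6 is 1.84 Å long (0.63), C9-O3 is 1.61 Å long (0.87).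

How high is the top? At the saddle point the calculation gives a barrier in electronic energy above the minimum at the reactant end of the path at B3LYP-D3(BJ)/def2-SVP in the gas phase that comes to 82.6 kcal/mol. A second level on the same geometry yields a barrier in electronic energy above the minimum at the reactant end of the path at ωB97M-V/def2-TZVP//B3LYP-D3(BJ)/def2-SVP in the gas phase that comes to 90.8 kcal/mol. On the height, then: the blind forecast of 49.0 kcal/mol for the barrier in electronic energy above the minimum at the reactant end of the path at B3LYP-D3(BJ)/def2-SVP in the gas phase came out 33.6 kcal/mol too low.

Where on the stretch does that top lie? The transition state lies at 59% of the stretch of the path in which the bonds change. The blind forecast that the transition state would be late does not hold: judged by how far the bond changes have come, the transition state is central.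

Next look at the two bonds that are being made, one at carbon and one at nitrogen. How do they move relative to each other? The computed bond orders say that along the path C9-O8 and O3-N6 change together. What about the old and the new bond at nitrogen? Turning to that sequence, the blind forecast that O8-N6 would change before O3-N6 along the path has the numbers leaning for it: the bond orders in the opening part of the stretch put O8-N6 ahead, though the lead is not wide enough on every measure for a firm call. As to the form of the path as a whole, the forecast that the path would run in two stages does not hold: the path runs in one stage.

Finally go to the product end and look at what surrounds C9 and N6 there. You want to see which oxygen each of them now has as its neighbour, and where the energy stands: 99% into the stretch of the path in which the bonds change, the electronic energy at B3LYP-D3(BJ)/def2-SVP in the gas phase stands at 34.1 kcal/mol above the minimum at the reactant end of the path; O3-N6 is 1.49 Å long (bond order 0.95), C9-O8 is 1.43 Å long (0.94), O8-N6 is 2.35 Å long (0.05), C9-O3 is 2.66 Å long (0.01).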